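Student: For the step `c1(OC)cc2c([n:8]c1)cc(C(N[C@H]1CC[C@H](C(C)(O)C)CC1)=O)cn2.[CH3:7][Cl:4]>>c1(cc2c(cc(cn2)C(=O)N[C@H]2CC[C@@H](CC2)C(O)(C)C)[n+:8]([CH3:7])c1)OC.[Cl-:4]`, which bonds change, and how high is the barrier?

Tutor: N8-C7 has to form and C7-Cl4 has to break. Compare the two sides as drawn. On the left, N8 is a neutral ring nitrogen and C7 is the carbon of the chloromethane, carrying three hydrogens beside Cl4. On the right, N8 bears a formal positive charge and carries C7 as a methyl group, and Cl4 stands alone as chloride. What happens here is an SN2 attack on an alkyl halide by the ring nitrogen of a pyridine-type heteroarene.

The substrate is built on two fused six-membered rings, each with one ring nitrogen. N8 lies in the ring that carries the methoxy group. Its neighbours there are a ring-fusion carbon and a carbon bearing hydrogen, and the next carbon along bears the methoxy group. The amide sits on the other ring.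

How long are the two bonds at the transition state, and what angle do N8, C7 and Cl4 make? For comparison, the computation yields C7-Cl4 at 1.79 Å at the path's start. The optimised saddle point shows 1.91 Å for N8-C7 and 2.33 Å for C7-Cl4 at the saddle point, with an angle N8-C7-Cl4 of 178° at the transition state. For the new bond in the product, the computed geometry has an N8-C7 distance of 1.48 Å at the end of the path.

How far has each bond changed at the transition state? GFN2-xTB supplied charges and Wiberg bond orders. The calculation returns an N8-C7 bond order of 0.41 at the saddle point and a C7-Cl4 bond order of 0.50.

Which partner gives up electrons? The substrate has given up charge at the transition state, and the chloromethane has taken up charge at the saddle point.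

Now your second question: how large is the barrier? Gas-phase electronic energy is meant, counted from the separate molecules, except where stated. OrbMol v2 (a neural network potential) supplied the structures and energies. In the calculation, this step has a barrier that comes to 29.4 kcal/mol. The barrier comes from a single starting conformer. The potential approximates ωB97M-V in def2-TZVPD.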